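`Br[c:11]1[n:8][n:5][cH:9][n:1][n:7]1.[CH:3]#[CH:2]>>Br[C@@:11]12[N:8]=[N:5][C@@H:9]([N:1]=[N:7]1)[CH:2]=[CH:3]2`

`Br[c:11]1[n:8][n:5][cH:9][n:1][n:7]1.C[C:2]#[CH:3]>>C[C:2]1=[CH:3][C@:11]2(Br)[N:8]=[N:5][C@H:9]1[N:1]=[N:7]2`

As drawn, from left to right, either reaction is a Diels-Alder reaction of an azine with an alkyne.

The methyl member has a methyl group on C2 of the alkyne where the hydrogen member has a hydrogen; that is the single change between the two structures. The alkyne is therefore acetylene in the hydrogen member and propyne in the methyl member, and C3 bears a hydrogen in each. The azine is the same molecule in both members: a six-membered ring of four nitrogens and two carbons, running C11, N8, N5, C9, N1, N7. C11 bears a bromine and C9 a hydrogen. In both members two new bonds form, C11-C3 and C9-C2, so the alkyne spans the ring from one ring carbon to the other. No bond breaks in the drawing. C3-C2 goes from a triple to a double bond. C11-N7, N1-C9, C11-N8 and N5-C9 each drop to a single bond, while N7-N1 and N8-N5 each rise to a double bond. The changed group thus sits directly on a reacting atom, one that gains a bond. Each product is a bicyclic molecule with C11 and C9 as bridgeheads, linked by three two-atom bridges: N8-N5, N7-N1 and C3-C2, each a double bond.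

No structure is optimised anew for the other kind of energy: geometries and harmonic frequencies are those of B3LYP-D3(BJ)/def2-SVP; two barriers that lie 1.0 kcal/mol or less apart count as too close to call; both members' barriers are counted from the separated molecules; every barrier below is computed at B3LYP-D3(BJ)/def2-SVP in the gas phase; for the free energies every molecule counts as an ideal gas at 1 atm and 298.15 K; at the saddle point the two molecules move as one: of two molecules' translation and rotation only one molecule's is left, and the free energy counts that loss where the electronic energy does not.

In electronic energy, the hydrogen member has a barrier of 13.5 kcal/mol and the methyl member one of 13.5 kcal/mol: the two are the same to the tenth, too close to call.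

In free energy one finds a barrier of 25.1 kcal/mol for the hydrogen member and of 26.3 kcal/mol for the methyl member: the two lie 1.2 kcal/mol apart, and the hydrogen member has the lower barrier.

Between electronic energy and free energy the two barriers move by +11.6 kcal/mol (the hydrogen member) and +12.8 kcal/mol (the methyl member); taken as the methyl member's barrier less the hydrogen member's, the gap is 0.0 kcal/mol in electronic energy and +1.2 kcal/mol in free energy, a move of 1.2 kcal/mol.

Taking the counted pairs of the class together, 50 pairs of 50 reactions, the median size of a barrier's move is 13.6 kcal/mol, that of a gap's move 1.3 kcal/mol; 1.7 kcal/mol or less is the move of eight gaps in ten; where the gap is called in electronic energy, in 22 pairs, the order holds in free energy in 13, turns in none and is too close to call in 9; this pair is one of those counted.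

Where a further pair of the class comes in, the gap in electronic energy carries over to free energy as it is, within 1.7 kcal/mol in eight cases of ten; the barriers themselves move at least twice as far: 13.6 kcal/mol in the median against 1.3 kcal/mol; how true the harmonic treatment is lies outside these numbers.

With 1.2 kcal/mol, the move of this pair's gap lies within the allowance of 1.7 kcal/mol; the order of the two is too close to call in electronic energy and called in free energy, with the hydrogen member the lower.

How often such an estimate holds was counted on some computed cases of the class; for further cases it may hold less often.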